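`C[C@H:3]1[CH:7]=[C:4](c2ccco2)[CH2:1][S:6]1(=O)=O>>C/[CH:3]=[CH:7]/[C:4](c1ccco1)=[CH2:1].O=[S:6]=O`

`CC(=O)OC[C:4]1=[CH:7][C@H:3](C)[S:6](=O)(=O)[CH2:1]1>>CC(=O)OC[C:4](/[CH:7]=[CH:3]/C)=[CH2:1].O=[S:6]=O`

The two reactions shown share their class: either one, taken from left to right as drawn, is a cheletropic loss of sulfur dioxide from a 3-sulfolene to a diene.

The single change between the two structures is the group on C4: a furan ring in the 2-furyl member, and a methylene carrying an acetate through oxygen in the acetoxymethyl member. On the left-hand side of each reaction stands one molecule, a five-membered ring of one sulfur and four carbons. In ring order its atoms are S6, C1, C4, C7 and C3, with two oxygens on S6, a methyl group on C3 and a double bond between C7 and C4. On the right-hand side stand two molecules: sulfur dioxide, which holds S6, and an open-chain diene with the carbon chain C1, C4, C7, C3. Both reactions share their bond changes. C3-S6 and C1-S6 are gone. C3-C7 rises to a double bond, C4-C1 rises to a double bond, and C7-C4 drops to a single bond. The changed group sits on C4 on both sides, an atom whose own bonds change. C4 is next to C1, whose bond to S6 is lost, and next to C7, which links it to C3.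

Gas phase and electronic energy are common to the four reaction energies; lower means more negative or less positive, and a lower member is named only where the two differ by more than 1.0 kcal/mol; either member's reaction energy is a difference between the separate, relaxed molecules of the two sides: right-hand side less left-hand side; reactants and products keep the structures optimised at B3LYP-D3(BJ)/def2-SVP, at whichever level their energy is computed.

The 2-furyl member has a reaction energy of 4.5 kcal/mol at B3LYP/def2-SVP, the acetoxymethyl member one of 1.0 kcal/mol: the acetoxymethyl member is lower in reaction energy by 3.5 kcal/mol.

At B3LYP-D3(BJ)/def2-SVP the 2-furyl member shows a reaction energy of 12.0 kcal/mol, the acetoxymethyl member one of 8.8 kcal/mol; the two differ by 3.2 kcal/mol, with the acetoxymethyl member the lower.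

The acetoxymethyl member's reaction energy less the 2-furyl member's equals the energy of an exchange on paper, in which the acetoxymethyl member's reaction runs forwards and the 2-furyl member's backwards.

From B3LYP/def2-SVP to B3LYP-D3(BJ)/def2-SVP, +7.5 kcal/mol is the shift of the 2-furyl member's reaction energy and +7.8 kcal/mol that of the acetoxymethyl member's; the difference was -3.5 kcal/mol and becomes -3.2 kcal/mol: a change of 0.3 kcal/mol.

For 397 pairs from 293 reactions of the class, the median sizes are 7.8 kcal/mol for the shift of a reaction energy and 0.3 kcal/mol for the change of a difference; in eight pairs out of ten the change stays at 0.9 kcal/mol or less; of 300 pairs with a lower member at B3LYP/def2-SVP, that member is still the lower at B3LYP-D3(BJ)/def2-SVP in 284, the other one in none, and the call is too close in 16; that count includes this pair.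

In the case of one more pair from this class, the difference at B3LYP-D3(BJ)/def2-SVP can be put equal to the one at B3LYP/def2-SVP, a rule that is off by 0.9 kcal/mol or less eight times out of ten; the lower member stays the lower in 284 of 300 pairs that can be ranked; single reaction energies are shifted at least twice as much, 7.8 kcal/mol against 0.3 kcal/mol in the median; what is measured is the change of level, not the error of either level.

In this pair the difference changes by 0.3 kcal/mol, within the rule's 0.9 kcal/mol; and the acetoxymethyl member keeps the lower reaction energy from B3LYP/def2-SVP to B3LYP-D3(BJ)/def2-SVP.

How often such an estimate holds was counted on some computed cases of the class; for further cases it may hold less often.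

The reaction energies are better taken from ωB97M-V/def2-TZVP, which on the same geometries gives +20.1 kcal/mol for the 2-furyl member and +17.7 kcal/mol for the acetoxymethyl member.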